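What do the two sides of this step hold, bond by bond, and how is its reaction energy corrected between two kinds of energy? The ring in which the bonds change closes in `C[CH:7]=[N+:5]=[N-:6].CS[C:8]#[C:2]C>>CS[C:8]1=[C:2](C)[C@@H:7](C)[N:5]=[N:6]1`. The step drawn here, read from left to right, is a 1,3-dipolar cycloaddition of a diazo compound to an alkyne. The diazo compound `C[CH:7]=[N+:5]=[N-:6]` carries a methyl group and a hydrogen on C7, with the formal positive charge on N5 and the formal negative charge on the terminal N6. The alkyne `CS[C:8]#[C:2]C` has a methylthio group on C8 and a methyl group on C2. The product `CS[C:8]1=[C:2](C)[C@@H:7](C)[N:5]=[N:6]1` is a single molecule with a five-membered ring of C7, N5, N6, C8 and C2, and it carries no formal charge. Two bonds are new on the product side: C7-C2 forms, and N6-C8 forms. No bond between two atoms is gone. C7-N5 drops to a single bond, and C2-C8 drops to a double bond. C7 is a stereocentre in the product, drawn with one configuration.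

The level is B3LYP-D3(BJ)/def2-SVP in the gas phase, for geometries and harmonic frequencies too; a reaction energy here is the product side's energy less the reactant side's, taken between the separate, relaxed molecules of the two sides; the class is one in which two molecules become one; 298.15 K, every species an ideal gas at 1 atm. This step's reaction energy is -55.9 kcal/mol in electronic energy and -36.6 kcal/mol in free energy: a correction of +19.3 kcal/mol. +16.3 kcal/mol is the entropy term by itself: two freely moving molecules have become one, which trades translation and rotation for vibration; beside the entropy term stands +3.0 kcal/mol of zero-point energy and thermal enthalpy. For the 22,021 computed steps of whatever class in which two molecules become one, the largest with 28 non-hydrogen atoms, the median of the corrections is +18.1 kcal/mol and four in five fall between +16.1 kcal/mol and +19.7 kcal/mol; so a step of no known class is estimated by its electronic reaction energy plus 18.1 kcal/mol, with 2.0 kcal/mol as the margin. That margin comes from the classes counted, most of them cycloadditions, and does not hold for every class: many steps that join two molecules add only about 15 kcal/mol. The 479 steps counted for this class have their median correction at +17.6 kcal/mol, and four in five of the corrections lie between +15.8 kcal/mol and +19.3 kcal/mol; this step lies at the upper end of that range. The class's rule gives a further step's reaction energy in free energy as its electronic reaction energy plus 17.6 kcal/mol, give or take 1.8 kcal/mol (how far that range reaches from its median); neither margin says how accurate a reaction energy is at this level: each measures the spread of the correction. For this step the count of molecules alone leads to -37.8 kcal/mol, the calculation to -36.6 kcal/mol: a gap of 1.2 kcal/mol, inside the count's margin of 2.0 kcal/mol. The class's rule on this step: -55.9 kcal/mol plus 17.6 kcal/mol gives -38.3 kcal/mol, 1.7 kcal/mol from the computed -36.6 kcal/mol, inside the class's margin of 1.8 kcal/mol; of the two the rule by the count of molecules lands nearer.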